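On seeing the two structures, the forecaster pictured a transfer of two hydrogen atoms from neighbouring carbons of one molecule to the two ends of the carbon-nitrogen double bond of the other. The drawn reaction is `[H]/[N:3]=[CH:6]/N.N[CH2:9][CH2:7]N>>N[CH2:6][NH2:3].N/[CH:9]=[CH:7]/N`. Read from the structures, C6-H7 forms and N3-H9 forms, while H7-C7 breaks and H9-C9 breaks. The six reacting atoms C7, H7, C6, N3, H9 and C9 close a ring at the transition state. For what comes next, partner A is `N[CH2:9][CH2:7]N`, which bears C7, H9, H7 and C9, and partner B is `[H]/[N:3]=[CH:6]/N`, which bears N3 and C6.

The forecaster reasoned that H7 would move with hydride character toward an electrophilic C6. It reasoned that the amino group on C7 should steady the positive charge expected to build there. The forecaster thought that H9 would move with proton character, and it thought that this part of the transfer should be the reluctant one. It reasoned that a carbon-bound hydrogen next to an amino group should be a poor acid and, mistakenly, that N3 should be only a weak base, when N3 is in fact the strongly basic imine nitrogen of an amidine. The forecaster argued that two strong bonds from carbon to hydrogen would have to be given up at once, so it expected the climb to be costly. The forecaster pictured both hydrogens about midway between their old and new partners, and it expected a transition state in the middle of the path. It guessed that H7 would stand further from C6 than H9 from N3, since it thought the finished bond to carbon should be the longer one.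

Geometry is the first thing to ask of the calculation. The located saddle point shows C6-H7 at 1.27 Å and N3-H9 at 1.41 Å and H7-C7 at 1.53 Å and H9-C9 at 1.29 Å at the transition state. It carries a single imaginary frequency of 1360i cm-1. For the end points, the calculation gives C6-H7 at 1.11 Å at the product end of the path and N3-H9 at 1.02 Å.

How far has each bond come? Here by bond order is meant the Wiberg bond order in the IAO basis, by charge the IAO charge, at B3LYP-D3(BJ)/def2-SVP. On the side of H7, C6-H7 stands at 64% of its change in bond order at the transition state, and H7-C7 stands at 65% of its change in bond order. On the side of H9, N3-H9 stands at 42% of its change in bond order, and H9-C9 stands at 42% of its change in bond order. Over all of them, the four forming and breaking bonds have made 53% of their change in bond order on average. The calculation also gives a synchronicity of 0.86 at the transition state, and the path has a single stage. As for the flow of electrons between the molecules, partner A has given up 0.25 e of charge at the transition state.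

The height of the climb remains. In this text, energies are given in electronic energy at ωB97M-V/def2-TZVP//B3LYP-D3(BJ)/def2-SVP in the gas phase, unless something else is named, and a barrier is counted from the complex of the two partners. For the saddle point, the calculation gives a barrier of 61.5 kcal/mol in electronic energy above the complex of the two partners at ωB97M-V/def2-TZVP//B3LYP-D3(BJ)/def2-SVP in the gas phase. Between the ends, the calculation gives a reaction energy of 10.6 kcal/mol in electronic energy between the minima at the two ends of the path at ωB97M-V/def2-TZVP//B3LYP-D3(BJ)/def2-SVP in the gas phase.

The guesses can now be taken one by one. On the height: the blind forecast of 42.0 kcal/mol for the barrier in electronic energy above the complex of the two partners at ωB97M-V/def2-TZVP//B3LYP-D3(BJ)/def2-SVP in the gas phase came out 19.5 kcal/mol too low. On the place of the saddle point along the path: the blind forecast that the transition state would be central holds: this is a central transition state. On the new bond to carbon: the blind forecast of 1.45 Å for C6-H7 at the transition state came out 0.18 Å too long. On the new bond to nitrogen: the forecast of 1.35 Å for N3-H9 came out 0.06 Å too short, which counts as a hit.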